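Before any number, what do the drawn structures actually say? The alkene `CC(C)(C)OC(=O)[C:7](C)=[CH2:3]` bears a methyl group and the tert-butyl ester group on C7, while C3, at the other end of its double bond, carries hydrogens alone. The partner `[CH:4]#[N+:1][CH2-:6]` has one hydrogen on C4 and two on C6, with N1 between them. N1 bears the formal positive charge and C6 the formal negative one.

Each end of that partner can go to either end of the alkene, and this makes a fork. What has to be known at the outset is which atoms meet. On path 1, drawn as `[CH:4]#[N+:1][CH2-:6].CC(C)(C)OC(=O)[C:7](C)=[CH2:3]>>CC(C)(C)OC(=O)[C@@:7]1(C)[CH2:6][N:1]=[CH:4][CH2:3]1`, C4-C3 forms and C6-C7 forms. On path 2, drawn as `[CH:4]#[N+:1][CH2-:6].CC(C)(C)OC(=O)[C:7](C)=[CH2:3]>>CC(C)(C)OC(=O)[C@@:7]1(C)[CH:4]=[N:1][CH2:6][CH2:3]1`, C4-C7 forms and C6-C3 forms. On both paths C3-C7 drops to a single bond. Each product is a five-membered ring with one nitrogen in it and one carbon-nitrogen double bond. In the product of path 1, C7 is bonded to C6 and C3, both methylene groups. In the product of path 2, C7 is bonded to C3 and to C4, the carbon double-bonded to N1.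

What in these structures could choose between the two? The forecaster reasoned that the negative charge and the highest occupied orbital of the partner with N1 would be concentrated on C6, but was probably mistaken about the orbital, which in this nitrile ylide is usually taken to be largest on C4. It reasoned that the ester on C7 would leave the largest coefficient of the alkene's lowest unoccupied orbital on C3. The forecaster argued that C6 should therefore pair with C3 and that C4 would then join C7. The forecaster judged that the slim linear C4 would be the better partner for C7 with its methyl group and ester. The forecaster expected that path 2 would have the lower barrier by a clear gap.

The setting, unless another is named: electronic energy, ωB97M-V/def2-TZVP//B3LYP-D3(BJ)/def2-SVP, the gas phase, with a barrier measured from the separated molecules. As to the ranking of the two barriers, the blind forecast that path 2 would have the lower barrier does not hold: the barrier in electronic energy above the separated molecules at ωB97M-V/def2-TZVP//B3LYP-D3(BJ)/def2-SVP in the gas phase on path 2, 3.8 kcal/mol, is higher than that on path 1, 2.7 kcal/mol. The blind forecast of 4.0 kcal/mol for the gap by which path 2 would lie below the other, both barriers taken in electronic energy above the separated molecules at ωB97M-V/def2-TZVP//B3LYP-D3(BJ)/def2-SVP in the gas phase, came out 5.1 kcal/mol too large.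

That leaves the saddle points themselves, and what do they look like? Distances are the plainest thing to ask for, path by path. On path 1 the bonds to watch are C4-C3 and C6-C7. C4-C3 at the transition state of path 1, 2.29 Å, is shorter than C6-C7, 2.69 Å. A distance is one measure, and the bond order is a second. Bond orders are Wiberg bond orders in the IAO basis, at B3LYP-D3(BJ)/def2-SVP. How far, on that measure, has each new bond come on this path? C4-C3 stands at 29% of its change in bond order at the transition state of path 1, and C6-C7 stands at 16% of its change in bond order.

The same two questions apply to the other pairing. On path 2 the bonds to watch are C4-C7 and C6-C3. C4-C7 at the transition state of path 2, 2.51 Å, is longer than C6-C3, 2.36 Å. And the bond orders there? C4-C7 stands at 19% of its change in bond order at the transition state of path 2, and C6-C3 stands at 28% of its change in bond order.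

Where on the way to the products do these two saddle points stand? The transition state is early in both paths.

Now the two paths can be set side by side. Here path 1 is favoured over path 2, of the paths computed, and the barrier in electronic energy above the separated molecules at ωB97M-V/def2-TZVP//B3LYP-D3(BJ)/def2-SVP in the gas phase of path 2 lies 1.1 kcal/mol above that of path 1.

A sceptic then asks about the other end of each path: what do the two products come to, measured from the separate molecules? The reaction energy in electronic energy between the separate, relaxed molecules of the two sides at ωB97M-V/def2-TZVP//B3LYP-D3(BJ)/def2-SVP in the gas phase on path 1, -75.6 kcal/mol, and that on path 2, -74.8 kcal/mol, are about the same.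

One question remains: what does the level of the geometries themselves give for the two barriers? The barrier in electronic energy above the separated molecules at B3LYP-D3(BJ)/def2-SVP in the gas phase on path 2, 0.9 kcal/mol, is higher than that on path 1, -0.5 kcal/mol.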